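As drawn, the reactant `C/[C:4]([C:5]#N)=[C:8](\N)[N:2](C)C` is an alkene with four substituents. C4 carries a methyl group and the cyano group, whose carbon is C5. C8 carries an amino group and the dimethylamino group, whose nitrogen is N2. The cyano group and the dimethylamino group stand on the same side of the double bond, so N2, C8, C4 and C5 make up a chain of four atoms whose two ends are as yet unbonded. The products are `C[N:2](C)[C:5]#N` and `C[C:4]#[C:8]N`. To reach them, N2-C5 forms, while C4-C5 breaks and N2-C8 breaks. What remains of the alkene is drawn in the second product as a carbon-carbon triple bond between C4 and C8. At the transition state the reacting atoms form a ring of four atoms.

What would one expect from these structures alone? The forecaster reasoned that a reorganisation over four centres should be costly, and it expected the barrier to stand above a reaction energy that it thought to be unfavourable. The forecaster pictured the lone pair on N2 as the nucleophile and C5 as the electrophilic site, so that the closing of N2 onto C5 should open the sequence. Only with that bond largely made would the cleavage of N2-C8 come, in the forecaster's view. The forecaster assumed an endothermic step, so the transition state should lie late on the path. Bond making set ahead of bond cleavage should, the forecaster argued, give the path two stages over one transition state.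

Two conventions are needed for following the path. For the energies, unless something else is named, an energy here is an electronic energy at B3LYP-D3(BJ)/def2-SVP in the gas phase, and a barrier is counted from the minimum at the reactant end of the path. For the bonds, by bond order is meant the Wiberg bond order in the IAO basis.

At the reactant end of the stretch the thing to look at is the gap between the two ends of the chain, beside the two bonds that are to be cleaved. 1% into the stretch of the path in which the bonds change, the electronic energy at B3LYP-D3(BJ)/def2-SVP in the gas phase stands at 11.8 kcal/mol above the minimum at the reactant end of the path; N2-C5 is 2.81 Å long (bond order 0.01), C4-C5 is 1.43 Å long (1.11), N2-C8 is 1.42 Å long (1.02).

The next place to look is the middle of the stretch, again at the contact between nitrogen and the cyano carbon and at the two bonds that hold these atoms to the alkene. 50% into that stretch the energy stands at 60.5 kcal/mol; N2-C5 is 1.84 Å long (bond order 0.34), C4-C5 is 1.45 Å long (1.04), N2-C8 is 1.64 Å long (0.83).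

Where, then, is the top of the path? In the calculation the transition state lies at 73% of the stretch of the path in which the bonds change. The climb to it is a barrier in electronic energy above the minimum at the reactant end of the path at B3LYP-D3(BJ)/def2-SVP in the gas phase that comes to 87.6 kcal/mol. On the same geometries the second level yields a barrier in electronic energy above the minimum at the reactant end of the path at ωB97M-V/def2-TZVP//B3LYP-D3(BJ)/def2-SVP in the gas phase that comes to 91.2 kcal/mol. As to the height, the blind forecast of 60.0 kcal/mol for the barrier in electronic energy above the minimum at the reactant end of the path at B3LYP-D3(BJ)/def2-SVP in the gas phase lies 27.6 kcal/mol under the calculated value.

The position of the saddle point is a separate question. The blind forecast that the transition state would be late does not hold: judged by how far the bond changes have come, the transition state is central.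

How are the three bond changes spread over the stretch? For the new bond, N2-C5 is half changed at 60% of the stretch of the path in which the bonds change, and for the bond from nitrogen to the alkene carbon, N2-C8 is half changed at 61% of that stretch. The cyano group's link to C4 has its own mark: C4-C5 is half changed at 84% of that stretch. Computed as a sequence, along the path C4-C5 lags behind N2-C5, and along the path N2-C8 changes before C4-C5.

On the two bonds at nitrogen, the blind forecast that N2-C5 would change before N2-C8 along the path does not hold: along the path N2-C5 and N2-C8 change together.

There remains the shape of the path as a whole: the forecast that the path would run in two stages holds: the path runs in two stages through a single transition state, with no minimum between them.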